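`COC[N:8]=[N+:5]=[N-:4].C[C:1]#[C:2]Br`

I start with the ring. Five atoms carry the whole change: N8, N5 and N4 of the azide, C1 and C2 of the alkyne. At the transition state these reacting atoms form a ring of five atoms. I write the reaction out to keep the labels straight: `COC[N:8]=[N+:5]=[N-:4].C[C:1]#[C:2]Br>>COC[n:8]1[n:5][n:4][c:1](C)[c:2]1Br`.

I read the partners next. The azide is `COC[N:8]=[N+:5]=[N-:4]`. N8 is the nitrogen bonded to the methylene carbon of the methoxymethyl group. N5 is the middle nitrogen and is drawn with the positive formal charge. N4 is the terminal nitrogen and is drawn with the negative one. The alkyne is `C[C:1]#[C:2]Br`. C1 bears the methyl group. C2 bears the bromine.

Now the product, `COC[n:8]1[n:5][n:4][c:1](C)[c:2]1Br`. I trace its ring: N8, N5, N4, C1, C2 and back to N8. Two bonds form. N8-C2 is a new bond, and it ties the substituted nitrogen to the carbon with the bromine. N4-C1 is a new bond as well, and it ties the terminal nitrogen to the carbon with the methyl group. The three bonds inside the partners stay in the ring, and I leave them aside. I commit to watching the two new bonds.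

My questions are these. Where on the path does the transition state lie? How long are the two new bonds there? How high is the barrier? Do the two bonds change together, or one after the other?

I need conventions in place, and I fix them now. For the energies, unless something else is named, an energy here is an electronic energy at B3LYP-D3(BJ)/def2-SVP in the gas phase, and a barrier is counted from the complex of the two partners. For the bonding measures, the bond orders are of Wiberg's kind, in the IAO basis and the charges are IAO charges.

I walk from the reactant end and stop at the top of the energy profile. There I look at the two gaps, nitrogen to carbon, on either side of the ring. The calculation finds that at 29% of the stretch of the path in which the bonds change the electronic energy at B3LYP-D3(BJ)/def2-SVP in the gas phase is 19.5 kcal/mol above the complex of the two partners, with N8-C2 at 2.19 Å (bond order 0.27), N4-C1 at 2.24 Å (0.26). As for the saddle point, the transition state lies at 29% of the stretch of the path in which the bonds change.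

That settles the position, and I move to the height. The path's own top corresponds to a barrier of 19.5 kcal/mol in electronic energy above the complex of the two partners at B3LYP-D3(BJ)/def2-SVP in the gas phase. A second level on the same geometries yields a barrier of 23.5 kcal/mol in electronic energy above the complex of the two partners at ωB97M-V/def2-TZVP//B3LYP-D3(BJ)/def2-SVP in the gas phase.

Next, the question of sequence. I have two new bonds and one ring. Which one moves when? Computed bond orders followed over the whole stretch settle it: along the path N8-C2 and N4-C1 change together.

One stop remains. I go on to the product end of the stretch. There I look again at the same two contacts, and at where the energy stands against the complex. Close to the end, at 97% of the stretch of the path in which the bonds change the electronic energy at B3LYP-D3(BJ)/def2-SVP in the gas phase is 52.3 kcal/mol below the complex of the two partners, with N8-C2 at 1.46 Å (bond order 1.13), N4-C1 at 1.43 Å (1.22).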